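The bonds to be made and broken are named by the atom labels of the reaction as drawn, `[CH:8]#[CH:7].FC(F)(F)c1ccc([S:9][OH:1])cc1>>FC(F)(F)c1ccc([S@@:9]([CH:7]=[CH2:8])=[O:1])cc1`. As drawn, from left to right, this step is a syn addition of a sulfenic acid to an alkyne over five centres, giving the vinyl sulfoxide. On the product side C8-H1 is a new bond and C7-S9 is a new bond, while O1-H1 is gone: H1 passes from O1 to C8. The left side holds two molecules. One is the alkyne, two carbons, C7 and C8, joined by a triple bond, each carrying one hydrogen. The other is the sulfenic acid, in which S9 has two neighbours: O1, which bears H1, and a carbon of a benzene ring. That ring carries a trifluoromethyl group at the position opposite the sulfur. The right side holds one molecule, the vinyl sulfoxide. In it C8-C7 is drawn as a double bond, where the alkyne has a triple bond. C7 bears S9 and its original hydrogen; C8 is a methylene end, with the former H1 and its original hydrogen. S9 has three neighbours: C7, the ring carbon and O1, and the link between sulfur and O1 is drawn double, where the acid has it single. S9 is drawn as a stereocentre with one defined configuration. Reaction energies are differences between the separate, relaxed molecules of the two sides; the comparison is of electronic energies in the gas phase; one set of geometries, optimised at B3LYP-D3(BJ)/def2-SVP, serves both levels. This step's reaction energy is -25.3 kcal/mol at B3LYP-D3(BJ)/def2-SVP and -31.8 kcal/mol at B3LYP-D3(BJ)/def2-TZVP, a shift of -6.5 kcal/mol. For this class (289 counted steps), the shift has a median of -5.9 kcal/mol, eight of ten from -6.6 kcal/mol to -4.5 kcal/mol; among those counted, this step lies inside that span. Given a further step of the class, the reaction energy at B3LYP-D3(BJ)/def2-TZVP is estimated as the one at B3LYP-D3(BJ)/def2-SVP less 5.9 kcal/mol, allowing 1.4 kcal/mol (how far that span reaches from its median); what the margin covers is the shift's spread among the counted steps, not the error of either level. For this step the rule yields -25.3 kcal/mol less 5.9 kcal/mol, that is -31.2 kcal/mol, against -31.8 kcal/mol at B3LYP-D3(BJ)/def2-TZVP; the difference, 0.6 kcal/mol, is inside the margin.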